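`COC[C@H:4]([CH:3]=[CH2:7])[O:6][C:2](N(C)C)=[CH2:5]`

Six atoms carry every change of this step: C5, C2, O6, C4, C3 and C7, which at the transition state form a ring of six atoms in a chair shape. In the reactant `COC[C@H:4]([CH:3]=[CH2:7])[O:6][C:2](N(C)C)=[CH2:5]` the oxygen O6 links the carbon C4, which bears the methoxymethyl group and the vinyl group, to C2, which bears the dimethylamino group and the methylene end C5. In the product `COC/[CH:4]=[CH:3]/[CH2:7][CH2:5][C:2](N(C)C)=[O:6]` the chain is joined differently. C5-C7 forms and O6-C4 breaks. C2-O6 rises to a double bond and C4-C3 rises to a double bond, while C5-C2 drops to a single bond and C3-C7 drops to a single bond. One molecule goes in and one comes out, and a single saddle point lies between them. How high does that saddle point stand, and counted from where? How does the figure depend on the level at which the same geometries are evaluated, and on the medium around them? An energy needs its convention stated: the level is ωB97M-V/def2-TZVP//B3LYP-D3(BJ)/def2-SVP in the gas phase and the energies are given in electronic energy, unless something else is named; a barrier is counted from the reactant at its lowest located minimum. For the climb to the chair the calculation gives a barrier in electronic energy above the reactant at its lowest located minimum at ωB97M-V/def2-TZVP//B3LYP-D3(BJ)/def2-SVP in the gas phase that comes to 24.2 kcal/mol. The starting point of the count comes next. The path that leads back from the saddle point ends in a minimum of its own, and from there the same saddle point has a barrier in electronic energy above the minimum at the reactant end of the path at ωB97M-V/def2-TZVP//B3LYP-D3(BJ)/def2-SVP in the gas phase that comes to 22.5 kcal/mol. The level is the second thing to vary: with the saddle point and the minima on both sides kept as optimised at B3LYP-D3(BJ)/def2-SVP, the barrier in electronic energy above the reactant at its lowest located minimum in the gas phase comes to 18.9 kcal/mol at B3LYP-D3(BJ)/def2-SVP, 17.5 kcal/mol at B3LYP-D3(BJ)/6-31G(d), 24.1 kcal/mol at M06-2X/6-311+G(d,p), 24.8 kcal/mol at M06-2X/def2-TZVP and 24.2 kcal/mol at ωB97M-V/def2-TZVP. Each of these can be referred to the level of the geometry. Set against B3LYP-D3(BJ)/def2-SVP, B3LYP-D3(BJ)/6-31G(d)//B3LYP-D3(BJ)/def2-SVP lowers the barrier, counted from the reactant at its lowest located minimum, by 1.4 kcal/mol, both in electronic energy in the gas phase. Set against B3LYP-D3(BJ)/def2-SVP, M06-2X/6-311+G(d,p)//B3LYP-D3(BJ)/def2-SVP raises the barrier, counted from the reactant at its lowest located minimum, by 5.2 kcal/mol, both in electronic energy in the gas phase. Set against B3LYP-D3(BJ)/def2-SVP, M06-2X/def2-TZVP//B3LYP-D3(BJ)/def2-SVP raises the barrier, counted from the reactant at its lowest located minimum, by 6.0 kcal/mol, both in electronic energy in the gas phase. The medium is the remaining variable, with two solvents and two continuum models for each. Going from the gas phase to a conductor-like polarizable continuum model of toluene at B3LYP-D3(BJ)/def2-SVP, in electronic energy, moves the barrier, counted from the reactant at its lowest located minimum, by 0.0 kcal/mol, which counts as about the same. Going from the gas phase to the SMD (solvation model based on density) continuum model of toluene at B3LYP-D3(BJ)/def2-SVP, in electronic energy, moves the barrier, counted from the reactant at its lowest located minimum, by 0.3 kcal/mol, which counts as about the same. Going from the gas phase to a conductor-like polarizable continuum model of acetonitrile at B3LYP-D3(BJ)/def2-SVP, in electronic energy, moves the barrier, counted from the reactant at its lowest located minimum, by 0.1 kcal/mol, which counts as about the same. Going from the gas phase to the SMD (solvation model based on density) continuum model of acetonitrile at B3LYP-D3(BJ)/def2-SVP, in electronic energy, moves the barrier, counted from the reactant at its lowest located minimum, by 0.3 kcal/mol, which counts as about the same.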